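In `Fc1cc(F)cc(/[CH:9]=[O+:6]/[BH3-:8])c1>>Fc1cc(F)cc([CH2:9][O:6][BH2:8])c1`, the bond to make is H8-C9 and the bond to break is B8-H8. As drawn, from left to right, this step is a hydride shift from boron to carbon in the Lewis adduct of a borane and a carbonyl compound. On the left stands one molecule, `[BH3-:8]/[O+:6]=[CH:9]/c1cc(F)cc(F)c1`, an aldehyde with a boron atom on its carbonyl oxygen O6. C9 is the carbonyl carbon: it carries one hydrogen and the aromatic ring, and it is double-bonded to O6. O6 bears the formal plus charge. B8 bears the formal minus charge and holds three hydrogens, of which H8 is one. The ring has six carbons and two fluorine atoms, each meta to the ring carbon attached to C9. On the right stands one molecule too, `[BH2:8][O:6][CH2:9]c1cc(F)cc(F)c1`, in which the ring, C9, O6 and B8 form an open chain. H8 passes from B8 to C9, and C9 now carries two hydrogens beside the ring. C9-O6 drops to a single bond. O6 is neutral, with single bonds to C9 and B8. B8 is neutral too and holds two hydrogens, which gives it three neighbours, where the left side gave it four. All energies are electronic energies in the gas phase; each reaction energy is taken between the reactant and the product, each at its lowest located minimum; only the level of the energy changes: the geometries are those of B3LYP-D3(BJ)/def2-SVP. This step's reaction energy reads -33.7 kcal/mol at B3LYP-D3(BJ)/def2-SVP and -33.3 kcal/mol at B3LYP-D3(BJ)/def2-TZVP, a shift of +0.4 kcal/mol. Among the 253 steps counted for this class, the median shift is +1.1 kcal/mol, with eight of ten between +0.3 kcal/mol and +1.5 kcal/mol; this step, one of those counted, lies inside that span. As to a further step of the class, the reaction energy at B3LYP-D3(BJ)/def2-TZVP is estimated as the one at B3LYP-D3(BJ)/def2-SVP plus 1.1 kcal/mol, with a margin of 0.8 kcal/mol, that span's farthest reach from its median; what the margin covers is the shift's spread among the counted steps, not the error of either level. On this step: -33.7 kcal/mol plus 1.1 kcal/mol gives -32.6 kcal/mol; the calculation at B3LYP-D3(BJ)/def2-TZVP has -33.3 kcal/mol; 0.7 kcal/mol apart, inside the margin.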